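`Brc1ccc(/[CH:3]=[CH:2]\[CH2:8][O:9][CH:6]=[CH2:7])cc1`

Notes to self on the bonds in play. C7-C3 forms and O9-C8 breaks. Around them the drawn structures reshuffle: C6-O9 rises to a double bond, C8-C2 rises to a double bond, C7-C6 drops to a single bond, C2-C3 drops to a single bond. The whole step is `Brc1ccc(/[CH:3]=[CH:2]\[CH2:8][O:9][CH:6]=[CH2:7])cc1>>Brc1ccc([C@@H:3]([CH2:7][CH:6]=[O:9])[CH:2]=[CH2:8])cc1`.

Reading the reactant `Brc1ccc(/[CH:3]=[CH:2]\[CH2:8][O:9][CH:6]=[CH2:7])cc1`: the bromophenyl ring sits on C3, which is double-bonded to C2. C2 carries the methylene C8, C8 is joined to O9, and O9 bears the vinyl group made of C6 and C7. In the product `Brc1ccc([C@@H:3]([CH2:7][CH:6]=[O:9])[CH:2]=[CH2:8])cc1`, C3 is a stereocentre holding the aryl ring, the new link to C7 and the vinyl group made of C2 and C8. C6 and O9 end up as an aldehyde.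

At the saddle point the reacting atoms form a ring of six atoms, and its shape is a boat.

How high is the barrier, and what does the step give back? How far does the answer differ when the same structures are evaluated at another level? Convention before any energy: what follows is electronic energy at B3LYP-D3(BJ)/def2-SVP in the gas phase wherever nothing else is named, with each barrier counted from the reactant at its lowest located minimum.

For the geometry's own level, the calculation finds a barrier in electronic energy above the reactant at its lowest located minimum at B3LYP-D3(BJ)/def2-SVP in the gas phase that comes to 33.9 kcal/mol. Across the step it gives a reaction energy of -13.7 kcal/mol in electronic energy between the separate, relaxed molecules of the two sides at B3LYP-D3(BJ)/def2-SVP in the gas phase.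

Now the single points, starting with the two that keep the name of the geometry's own functional. As a start, going from B3LYP-D3(BJ)/def2-SVP to B3LYP-D3(BJ)/6-31G(d)//B3LYP-D3(BJ)/def2-SVP, in electronic energy in the gas phase, lowers the barrier, counted from the reactant at its lowest located minimum, by 1.3 kcal/mol. With the correction term struck from the name, going from B3LYP-D3(BJ)/def2-SVP to B3LYP/6-31G(d)//B3LYP-D3(BJ)/def2-SVP, in electronic energy in the gas phase, raises the barrier, counted from the reactant at its lowest located minimum, by 2.2 kcal/mol. The step's energy change is then a reaction energy of -12.1 kcal/mol in electronic energy between the separate, relaxed molecules of the two sides at B3LYP/6-31G(d)//B3LYP-D3(BJ)/def2-SVP in the gas phase.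

Next the level that shares the basis set of the geometry: going from B3LYP-D3(BJ)/def2-SVP to ωB97X-D/def2-SVP//B3LYP-D3(BJ)/def2-SVP, in electronic energy in the gas phase, raises the barrier, counted from the reactant at its lowest located minimum, by 8.2 kcal/mol. Across the step I note a reaction energy of -16.4 kcal/mol in electronic energy between the separate, relaxed molecules of the two sides at ωB97X-D/def2-SVP//B3LYP-D3(BJ)/def2-SVP in the gas phase.

Then the two triple-zeta levels. Here going from B3LYP-D3(BJ)/def2-SVP to ωB97M-V/def2-TZVP//B3LYP-D3(BJ)/def2-SVP, in electronic energy in the gas phase, raises the barrier, counted from the reactant at its lowest located minimum, by 6.9 kcal/mol. Likewise, going from B3LYP-D3(BJ)/def2-SVP to M06-2X/def2-TZVP//B3LYP-D3(BJ)/def2-SVP, in electronic energy in the gas phase, raises the barrier, counted from the reactant at its lowest located minimum, by 8.3 kcal/mol.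

All six barriers side by side, for looking up afterwards: on the geometries optimised at B3LYP-D3(BJ)/def2-SVP, the saddle point's and those of the minima on both sides, the barrier in electronic energy above the reactant at its lowest located minimum in the gas phase comes to 33.9 kcal/mol at B3LYP-D3(BJ)/def2-SVP, 36.1 kcal/mol at B3LYP/6-31G(d), 32.6 kcal/mol at B3LYP-D3(BJ)/6-31G(d), 42.1 kcal/mol at M06-2X/def2-TZVP, 40.8 kcal/mol at ωB97M-V/def2-TZVP and 42.1 kcal/mol at ωB97X-D/def2-SVP.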